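`CCC(=O)/[CH:2]=[CH:5]/[CH2:3][B:6]1OCCO1>>CCC(=O)[C@@H:2]([CH:5]=[CH2:3])[B:6]1OCCO1`

`Brc1ccc(/[CH:2]=[CH:5]/[CH2:3][B:6]2OCCO2)cc1>>Brc1ccc([C@H:2]([CH:5]=[CH2:3])[B:6]2OCCO2)cc1`

Read from left to right, both reactions drawn here are of one class: each is a 1,3-borotropic shift of an allylboron compound.

The single change between the two structures is the group on C2: a propanoyl group in the propanoyl member, a 4-bromophenyl group in the 4-bromophenyl member. In the propanoyl member, the carbonyl carbon of that group is bonded directly to C2, and an ethyl group completes it. In the 4-bromophenyl member, a benzene ring is bonded to C2 through one ring carbon, with bromine on the ring carbon para to that one. The rest of each reactant is common to both. C2 is double-bonded to C5, C5 is single-bonded to C3, and C3 is a methylene carbon bearing the boron atom B6. A five-membered ring, made of two oxygen atoms, two methylene carbons and one boron atom, ends each molecule and is drawn unchanged across the arrow.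

In both reactions, B6-C2 forms and B6-C3 breaks. C5-C2 drops to a single bond, and C3-C5 rises to a double bond. The varied group sits directly on a reacting atom: C2 is the atom that gains the bond to boron. In each product, C2 bears the varied group, one hydrogen, B6 and a vinyl group made up of C5 and a terminal C3. C2 is a stereocentre as drawn.

A gap is called only where it is larger than 1.0 kcal/mol; every barrier below is an electronic energy at B3LYP-D3(BJ)/def2-SVP; one set of geometries, from the gas phase, serves both media; the zero of both barriers is the reactant at its lowest located minimum.

In the gas phase the calculation gives 39.1 kcal/mol for the propanoyl member and 42.0 kcal/mol for the 4-bromophenyl member: the two lie 2.9 kcal/mol apart, and the propanoyl member has the lower barrier.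

In a conductor-like polarizable continuum model of acetonitrile one finds a barrier of 39.1 kcal/mol for the propanoyl member and of 42.1 kcal/mol for the 4-bromophenyl member; the propanoyl member's is the lower by 3.0 kcal/mol.

From the gas phase to the conductor-like model of acetonitrile the propanoyl member's barrier moves by 0.0 kcal/mol and the 4-bromophenyl member's by +0.1 kcal/mol; the 4-bromophenyl member's barrier less the propanoyl member's makes a gap of +2.9 kcal/mol before the change and of +3.0 kcal/mol after, a move of 0.1 kcal/mol.

Among 90 counted pairs that 91 reactions of the class form, the median size of a barrier's move is 0.5 kcal/mol, that of a gap's move 0.2 kcal/mol; 0.4 kcal/mol or less is the move of eight gaps in ten; the order that is called in the gas phase, in 56 pairs, stands in the conductor-like model of acetonitrile in 54, is turned round in none and is too close to call in 2; this pair is among those counted.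

If a further pair of this class is in question, the gap in the conductor-like model of acetonitrile is estimated as the gap in the gas phase, plus or minus 0.4 kcal/mol in eight cases of ten; the barriers themselves move at least twice as far: 0.5 kcal/mol in the median against 0.2 kcal/mol; these numbers leave aside how near the continuum model comes to the truth.

For this pair the gap's move is 0.1 kcal/mol: within the 0.4 kcal/mol that covers eight cases of ten; the order of the two holds, with the propanoyl member the lower in the gas phase as in the conductor-like model of acetonitrile.

How often such an estimate holds was counted on some computed cases of the class; for further cases it may hold less often.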